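To the forecaster, the two-atom nitrogen bridge would be the place to begin. The step as drawn is `COC(=O)[C@@]1(CO)C[C@H:4]2[N:3]=[N:5][C@@H:8]1[CH:2]=[N:9]2>>COC(=O)[C@@]1(CO)C[CH:4]=[N:9][CH:2]=[CH:8]1.[N:5]#[N:3]`. The left side is a bicycle: a six-membered ring, with the ester group and the hydroxymethyl group on its quaternary carbon, spanned by a two-atom nitrogen bridge. C4 is bonded to N3, to N9 and to a methylene carbon. C8 is bonded to N5, to C2 and to the quaternary carbon. N9 and C2 are joined by a double bond, and so are N3 and N5. The right side holds a six-membered ring and a molecule of dinitrogen. Two bonds break as drawn, C8-N5 and N3-C4. In the drawing, C8-C2 rises to a double bond, C4-N9 rises to a double bond and N9-C2 drops to a single bond, while N5-N3 rises to a triple bond. As drawn, from left to right, this step is a retro-Diels-Alder loss of dinitrogen from the bridged adduct of an azine and an alkene or allene.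

The forecaster reasoned that the triple bond of dinitrogen would be the engine of the step. It argued that two weak carbon-nitrogen bonds and the double bond between N3 and N5 would be traded for that one very strong bond. The forecaster then turned to the difference between the two breaking bonds. It reasoned that density developing at C8 would spread into the double bond between C2 and N9. It thought that partial bond breaking at C4 would be less well accommodated. The forecaster expected C8-N5 to run ahead and to be the longer bond at the transition state, with N3-C4 lagging. The forecaster concluded that a strongly exothermic step with so stable a leaving fragment should reach its transition state early. It pictured the nitrogen-nitrogen bond as only partly contracted toward the triple bond at that point. The forecaster judged the height of the barrier by comparison with bicycles of this kind.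

The calculation starts the path from a C8-N5 distance of 1.51 Å at the reactant end of the path and an N3-C4 distance of 1.50 Å. The optimised saddle point has a C8-N5 distance of 1.87 Å at the transition state: the forecast of 2.25 Å for C8-N5 proved 0.38 Å too long. The opposite bond comes to an N3-C4 distance of 1.80 Å; the forecast of 2.05 Å for N3-C4 proved 0.25 Å too long. Set side by side, C8-N5 at the transition state, 1.87 Å, is longer than N3-C4, 1.80 Å.

Distances alone leave open how far the electrons have moved, and bond orders speak to that. The bond orders are of Wiberg's kind, in the IAO basis and the charges are IAO charges, at B3LYP-D3(BJ)/def2-SVP. The two breaking bonds stand at a bond order of 0.55 for C8-N5 at the transition state and a bond order of 0.58 for N3-C4. The nitrogen bridge carries a bond order of 2.34 for N5-N3. The ring bonds carry a bond order of 1.26 for C8-C2, a bond order of 1.28 for C4-N9 and a bond order of 1.57 for N9-C2. Measured against the ends of the path, C8-N5 has covered 41% of the way to its product bond order, and N3-C4 has covered 38% of the way to its product bond order. On average the two breaking bonds stand at 40% of their change in bond order. The computed path has a synchronicity of 0.96 at the transition state. C8-N5 and N3-C4 are about equally far along at the transition state. Along the path the bonds change in one stage. The blind forecast that the transition state would be early holds: this is an early transition state.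

That leaves the energies. The setting, unless another is named: electronic energy, ωB97X-D/def2-SVP//B3LYP-D3(BJ)/def2-SVP, the gas phase, with a barrier measured from the reactant at its lowest located minimum. Across the whole step the calculation arrives at a -29.0 kcal/mol reaction energy at ωB97X-D/def2-SVP//B3LYP-D3(BJ)/def2-SVP in the gas phase, in electronic energy, between the separate, relaxed molecules of the two sides. A continuum medium comes in next, with a polar solvent as the test. At B3LYP-D3(BJ)/def2-SVP, in electronic energy, a conductor-like polarizable continuum model of acetonitrile in place of the gas phase raises the barrier, counted from the reactant at its lowest located minimum, by 1.4 kcal/mol. A second solvent gives a further entry. At B3LYP-D3(BJ)/def2-SVP, in electronic energy, a conductor-like polarizable continuum model of toluene in place of the gas phase moves the barrier, counted from the reactant at its lowest located minimum, by 0.8 kcal/mol: the two values count as about the same. The height of the barrier itself comes from several functionals on one set of structures. Keeping the structures of the saddle point and of the minima on both sides as B3LYP-D3(BJ)/def2-SVP gave them, the barrier in electronic energy above the reactant at its lowest located minimum in the gas phase is 8.5 kcal/mol at B3LYP-D3(BJ)/def2-SVP, 8.0 kcal/mol at B3LYP/6-31G(d), 11.4 kcal/mol at M06-2X/6-31G(d), 11.9 kcal/mol at ωB97M-V/def2-TZVP and 13.5 kcal/mol at ωB97X-D/def2-SVP. The blind forecast of 28.0 kcal/mol for the barrier in electronic energy above the reactant at its lowest located minimum at ωB97X-D/def2-SVP//B3LYP-D3(BJ)/def2-SVP in the gas phase proved 14.5 kcal/mol too high.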